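Question: for the fragmentation `[H]/N=[C:1](C)\[N:7]=[C:5](\C)[O:8]C>>[H]/N=[C:1](/C)[O:8]C.C[C:5]#[N:7]`, how high is the barrier, and by how much does the number differ from one level of theory to another when the structures stay as they were optimised?

Answer. Start with the groups around the reacting atoms in `[H]/N=[C:1](C)\[N:7]=[C:5](\C)[O:8]C`. C1 carries a methyl group and a double bond to a nitrogen that bears one hydrogen. A single bond joins C1 to N7. N7 is doubly bonded to C5, and C5 in turn holds a methyl group and the methoxy oxygen O8. O8 has its own methyl group on the other side. The chain C1, N7, C5, O8 is therefore continuous in the drawing, and only its two end atoms, C1 and O8, lack a bond to each other.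

The products tell what has to happen. In `[H]/N=[C:1](/C)[O:8]C` the methoxy oxygen stands on C1, so C1-O8 forms. In `C[C:5]#[N:7]` C5 keeps only its methyl group and N7, so C5-O8 breaks and C1-N7 breaks. The remaining link of the chain, the one between C5 and N7, is drawn double in the starting material and triple in the nitrile. The methoxy group thus passes from one carbon to the other while the nitrile is released. At the saddle point the reacting atoms C1, N7, C5 and O8 form a ring of four atoms.

Two things are open. How much energy does this exchange of bonds cost? And how does the answer depend on the level that evaluates the optimised structures?

The convention comes before any number: the level is B3LYP-D3(BJ)/def2-SVP in the gas phase and the energies are given in electronic energy, unless something else is named; a barrier is counted from the minimum at the reactant end of the path.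

For the whole set of levels, with the saddle point and the minima on both sides kept as optimised at B3LYP-D3(BJ)/def2-SVP, the barrier in electronic energy above the minimum at the reactant end of the path in the gas phase comes to 70.0 kcal/mol at B3LYP-D3(BJ)/def2-SVP, 70.6 kcal/mol at B3LYP/def2-SVP, 72.1 kcal/mol at M06-2X/def2-TZVP and 69.9 kcal/mol at ωB97M-V/def2-TZVP.

The levels can now be taken one at a time against the geometry's own. The nearest by name lacks only the dispersion correction, and at B3LYP-D3(BJ)/def2-SVP, in electronic energy, the D3(BJ) dispersion term moves the barrier, counted from the minimum at the reactant end of the path, by 0.6 kcal/mol, which counts as about the same. For the energy balance of the step, that uncorrected level yields a 4.2 kcal/mol reaction energy in electronic energy between the minima at the two ends of the path at B3LYP/def2-SVP//B3LYP-D3(BJ)/def2-SVP in the gas phase, beside a 5.7 kcal/mol reaction energy in electronic energy between the minima at the two ends of the path at B3LYP-D3(BJ)/def2-SVP in the gas phase.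

Next come the two single-point levels with the triple-zeta basis set. For one of them, in electronic energy in the gas phase, the change from B3LYP-D3(BJ)/def2-SVP to M06-2X/def2-TZVP//B3LYP-D3(BJ)/def2-SVP raises the barrier, counted from the minimum at the reactant end of the path, by 2.1 kcal/mol. Its value for the balance of the step is a 1.1 kcal/mol reaction energy in electronic energy between the minima at the two ends of the path at M06-2X/def2-TZVP//B3LYP-D3(BJ)/def2-SVP in the gas phase.

For the other, the calculation finds a 1.1 kcal/mol reaction energy in electronic energy between the minima at the two ends of the path at ωB97M-V/def2-TZVP//B3LYP-D3(BJ)/def2-SVP in the gas phase. As for its barrier, in electronic energy in the gas phase, the change from B3LYP-D3(BJ)/def2-SVP to ωB97M-V/def2-TZVP//B3LYP-D3(BJ)/def2-SVP moves the barrier, counted from the minimum at the reactant end of the path, by 0.1 kcal/mol, which counts as about the same.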